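As drawn, the reaction `CC[C:1](C)=[N+:3]=[N-:4].[CH2:5]=[CH2:9]>>CC[C@:1]1(C)[N:3]=[N:4][CH2:9][CH2:5]1` has a methyl and an ethyl group on the diazo carbon C1, which bears no hydrogen. Next to C1 stands N3, with a formal positive charge, and at the end of the chain stands N4, with a formal negative charge. The other partner is ethene, whose carbons C5 and C9 are two methylene ends joined by a double bond, each with two hydrogens and no further group. Both alkyl groups thus sit on one carbon of the diazo compound, and N3 and N4 carry no substituent. Exchanging C5 and C9 leaves the connectivity of the product unchanged, so this pair offers one constitution of the ring.

The chain C1, N3, N4 has two ends, and these are the atoms that gain new partners. C1-C5 forms at one end of the chain and N4-C9 forms at the other, so two bonds form in the same step. C1-N3 drops to a single bond, and so does C5-C9. N3-N4 is drawn as a double bond on both sides of the arrow. The formal charges on N3 and N4 are gone in the product, a neutral five-membered ring in which C1 is joined to N3, N3 to N4, N4 to C9, C9 to C5 and C5 back to C1. C1 keeps its methyl and ethyl groups and is now a stereocentre, with four different substituents: methyl, ethyl, N3 and C5. At the saddle point of this step the reacting atoms form a ring of five atoms. What the drawings leave open is the height of that saddle point.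

Energies are electronic, at B3LYP-D3(BJ)/def2-SVP; the barrier is counted from the complex of the two partners; each number in a solvent rests on single points at the gas-phase geometries and is set against the gas phase; 0.5 kcal/mol or less counts as about the same. For this step the calculation gives a barrier of 11.6 kcal/mol in the gas phase. With the conductor-like model, acetonitrile leaves the barrier unchanged to the tenth of a kcal/mol; toluene leaves it unchanged to the tenth of a kcal/mol: both count as about the same as in the gas phase. With SMD, acetonitrile lowers the barrier by 0.3 kcal/mol; toluene lowers it by 0.2 kcal/mol: both count as about the same as in the gas phase. For each solvent the two continuum models, the conductor-like one and SMD, give barriers within 0.5 kcal/mol of each other. Charges are IAO charges. The labelled atoms are C1, N3 and N4 of the diazo compound and C5 and C9 of ethene; at them C1-C5 and N4-C9 form, and C1-N3 and C5-C9 each drop to a single bond. The labelled atoms bear 0.14 e less charge, whatever its sign, at the transition state than at the reactant end of the path. Of every 100 steps computed alike whose labelled atoms bear over 0.10 e less charge, signs aside, at the transition state, acetonitrile in the conductor-like model lowers the barrier in 31, leaves it about the same in 35 and raises it in 34: this step is one of the 35 with about the same barrier; in SMD acetonitrile leaves this step's barrier about the same.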